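Which groups sit on or next to the reacting atoms of `C=CC[N+:8](=[CH2:7])[O-:6].C/[CH:5]=[CH:3]/CO>>C=CC[N:8]1[CH2:7][C@H:5](C)[C@@H:3](CO)[O:6]1`?

As drawn, from left to right, this step is a 1,3-dipolar cycloaddition of a nitrone to an alkene.

On the left stands the nitrone, whose reacting ends are C7 and O6. C7 is a methylene end, doubly bonded to N8. O6 is singly bonded to N8 and bears the negative formal charge. N8 bears the positive formal charge and carries an allyl group. The partner is an allylic alcohol, with its double bond drawn trans. C5 of that double bond bears a methyl group and one hydrogen, and C3 bears a hydroxymethyl group and one hydrogen.

What is new on the product side? Two bonds form, C7-C5 and O6-C3. The product is a single neutral molecule, an isoxazolidine: a saturated ring of five atoms in which N8 and O6 are neighbours.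

What is gone? C7-N8 drops to a single bond, and C5-C3 drops to a single bond. Both formal charges have disappeared as well.

What do the drawn product's ring carbons show? C5 and C3 are stereocentres, each with its configuration drawn.

Each reaction energy is taken between the separate, relaxed molecules of the two sides; the comparison is of electronic energies in the gas phase; only the level of the energy changes: the geometries are those of B3LYP-D3(BJ)/def2-SVP.

For this step the calculation gives a reaction energy of -38.2 kcal/mol at M06-2X/def2-TZVP and of -40.1 kcal/mol at ωB97M-V/def2-TZVP: a shift of -1.9 kcal/mol.

Among the 482 steps counted for this class, the same change of level shifts the reaction energy by -1.6 kcal/mol in the median, by -2.5 kcal/mol to -0.8 kcal/mol in eight of ten; this step is among those counted and lies inside that span.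

On a further step of the class, take 1.6 kcal/mol off its reaction energy at M06-2X/def2-TZVP to estimate the one at ωB97M-V/def2-TZVP; the margin is 0.9 kcal/mol (how far the span above reaches from its median); that margin is on the change of level alone.

For this step the rule yields -38.2 kcal/mol less 1.6 kcal/mol, that is -39.8 kcal/mol, against -40.1 kcal/mol at ωB97M-V/def2-TZVP, a gap of 0.3 kcal/mol, inside the margin.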